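`C=CC[N+:2](=[CH2:6])[O-:9].C[C:5]#[CH:4]`

Bonds that have to be made: C6-C5 forms and O9-C4 forms. These are the two new bonds between `C=CC[N+](=C)[O-]` and `C#CC`. With labels the whole step is `C=CC[N+:2](=[CH2:6])[O-:9].C[C:5]#[CH:4]>>C=CC[N:2]1[CH2:6][C:5](C)=[CH:4][O:9]1`.

Reading the drawn structures. In `C=CC[N+:2](=[CH2:6])[O-:9]` the nitrogen N2 carries a formal positive charge, O9 a formal negative charge, and C6 is the methylene end joined to N2 by a double bond. N2 also holds the allyl group, which takes no part in the bond changes. In `C[C:5]#[CH:4]` C4 is the terminal alkyne carbon and C5 is the one with the methyl group. The methylene carbon C6 goes to the methyl-bearing C5, and O9 goes to the terminal C4. Alongside that, C6-N2 drops to a single bond, and the alkyne bond C5-C4 ends up drawn as a double bond in `C=CC[N:2]1[CH2:6][C:5](C)=[CH:4][O:9]1`. Both formal charges are gone in the product. At the saddle point the reacting atoms N2, C6, C5, C4 and O9 form a ring of five atoms.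

Geometries: the saddle point and the minima on both sides were optimised at B3LYP-D3(BJ)/def2-SVP in the gas phase. The other levels are single points on those structures.

Questions for myself. How high is the barrier at the geometry's own level? What does going to the level that lacks the dispersion term do to that number, with the basis set kept? What does the other basis set do, with the dispersion term kept?

Convention before any energy: unless something else is named, an energy here is an electronic energy at B3LYP-D3(BJ)/def2-SVP in the gas phase, and a barrier is counted from the separated molecules.

Shifts, starting from the geometry's own level. For the level that lacks the dispersion term, going from B3LYP-D3(BJ)/def2-SVP to B3LYP/def2-SVP//B3LYP-D3(BJ)/def2-SVP, in electronic energy in the gas phase, raises the barrier, counted from the separated molecules, by 6.0 kcal/mol. For the level with the other basis set, going from B3LYP-D3(BJ)/def2-SVP to B3LYP-D3(BJ)/def2-TZVP//B3LYP-D3(BJ)/def2-SVP, in electronic energy in the gas phase, raises the barrier, counted from the separated molecules, by 4.2 kcal/mol.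

Now the barriers themselves, in the same order of levels. For this saddle point the calculation finds that, with the saddle point and the minima on both sides kept as optimised at B3LYP-D3(BJ)/def2-SVP, the barrier in electronic energy above the separated molecules in the gas phase comes to 10.3 kcal/mol at B3LYP-D3(BJ)/def2-SVP, 16.4 kcal/mol at B3LYP/def2-SVP and 14.5 kcal/mol at B3LYP-D3(BJ)/def2-TZVP.

Reaction energies, kept apart from the barriers. The geometry's own level has a -49.0 kcal/mol reaction energy in electronic energy between the separate, relaxed molecules of the two sides at B3LYP-D3(BJ)/def2-SVP in the gas phase. The single points that lack the dispersion term come out as a -42.7 kcal/mol reaction energy in electronic energy between the separate, relaxed molecules of the two sides at B3LYP/def2-SVP//B3LYP-D3(BJ)/def2-SVP in the gas phase. The single points with the other basis set yield a -41.6 kcal/mol reaction energy in electronic energy between the separate, relaxed molecules of the two sides at B3LYP-D3(BJ)/def2-TZVP//B3LYP-D3(BJ)/def2-SVP in the gas phase.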